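What sits on the reacting atoms? In `[H]/N=[C:1](/N)[C:5](=O)O` C1 carries an imine nitrogen and an amino group, and it is bonded directly to C5, the carbon of the carboxylic acid group. In propene, `C[CH:9]=[CH2:8]`, C8 is the terminal methylene carbon and C9 bears the methyl group.

Which bonds have to change? In the product `[H]/N=[C:1](/N)[CH:9](C)[CH2:8][C:5](=O)O` the two alkene carbons stand between C1 and C5. So C9-C1 forms, C8-C5 forms and C5-C1 breaks, while C9-C8 drops to a single bond. The four reacting atoms make a ring of four at the saddle point.

What would one expect from the drawings alone? The forecaster reasoned that a closed-shell exchange among four centres has no favourable orbital arrangement, so the barrier should be very high. It should cost a good part of the price of breaking a carbon-carbon single bond, and the forecaster thought that the forming bonds would repay only some of it. The forecaster judged the terminal alkene carbon to be the more nucleophilic end, with the methyl group expected to support developing cationic or radical character on its neighbour. The forecaster thought the carboxyl carbon the more electrophilic partner, because the amidine carbon would be fed by its amino group. The bond to the carboxyl carbon was therefore expected to be the further along of the two new bonds at the saddle point, and the forecaster thought that the amidine fragment could depart as a stabilised unit.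

The saddle point and the energies are the RGD1 data set's: electronic energies at B3LYP-D3/TZVP in the gas phase, each side as the set optimised it, each molecule on its own. The set assigned the saddle point to this reaction with a trained classifier and reports no path followed from it at a DFT level. Bond orders (Wiberg, IAO basis) and IAO charges are ours, at B3LYP-D3(BJ)/def2-SVP on the set's geometries.

How long are the three bonds at the saddle point? The optimised structure has 2.34 Å for C9-C1 and 1.60 Å for C8-C5 and 1.83 Å for C5-C1 at the transition state. On the amidine side, the forecast of 2.40 Å for C9-C1 was 0.06 Å too long, which counts as a hit. The forecast of 1.90 Å for C8-C5 was 0.30 Å too long.

How far has each bond come? In bond-order terms, C8-C5 has made 83% of its change in bond order, and C9-C1 has made 19% of its change in bond order. For the breaking bond, C5-C1 has made 38% of its change in bond order. As to the two new bonds, the blind forecast that C8-C5 would be further along than C9-C1 at the transition state holds: at the transition state, C9-C1 is less advanced than C8-C5.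

Which side does the saddle point look like? On average the three forming and breaking bonds stand at 47% of their change in bond order at the transition state, and this is a central transition state.

How high is the climb? The calculation finds a 68.3 kcal/mol barrier above the separate reactants. Concerning that height, the blind forecast of 88.0 kcal/mol for the barrier was 19.7 kcal/mol too high.

How do the two sides compare? The insertion comes with a -29.3 kcal/mol reaction energy. The way back has a 97.6 kcal/mol reverse barrier above the product.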